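The step, from start to end, is this: `C[C:4]([C@H]1C[C@H]2C[C@@H]1C[C@H]2N=C=S)=[O:2].[IrH+:3]<-1<-2<-3<-4<-5(<-[cH]6[cH]2[cH-]3[cH]5[cH]46)[N:7](CC[NH2:6]1)S(=O)(C)=O>>C[C@H:4]([C@H]1C[C@H]2C[C@@H]1C[C@H]2N=C=S)[OH:2].[Ir+:3]<-1<-2<-3<-45([NH:6]CC[N:7]5S(=O)(C)=O)<-[cH]5[cH]4[cH-]1[cH]2[cH]53`. Begin at the methyl group on C4, a carbon that also holds O2 and a bridged bicyclic alkyl group, and a carbon of that cage bears the isothiocyanate group. In the second partner, the methyl group on sulfur leads through the sulfonyl unit to N7, a carbon chain runs from N7 to N6, which holds H6, and both nitrogens bond to Ir3, which also holds H3. At the start Ir3 carries cyclopentadienyl and a mesylated ethylenediamine. The whole is neutral, as the charges drawn on the metal and on its ring cancel. The drawing shows a transfer of two hydrogens, one from iridium and one from nitrogen, to a carbonyl group. In the drawing C4-H3 and O2-H6 form while Ir3-H3 and N6-H6 break. The origin of both geometries and energies is OrbMol v2, which is a neural network potential. The two molecules make up a single complex at the start and at the end.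

The forecaster was given the structures, the type of step, the method and a remark on the start, but no number. The forecaster read the step as one concerted outer-sphere transfer, with the ketone held by a hydrogen bond from N6-H6 to O2. It judged the ring anion a modest donor and the mesyl group on N7 a withdrawing one, which left the hydride less rich but the proton on N6 more acidic. It took C4 to be moderately hindered and unactivated, and it set aside the distant isothiocyanate group. Starting from a hydrogen-bonded minimum, it counted no cost of association, only the reorganising of that hydrogen bond. For the energy of the step, it set the favourable reduction of the carbonyl against the lost hydride and the unsaturated metal, then credited the donation from N6 and N7 into the metal and the new hydrogen bond from O2-H6 to the amido nitrogen, and it landed slightly uphill. It pictured a hydride-led saddle point, fairly early to central, with H3 stretched only moderately from the metal and still far from C4.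

Turning to the calculated path, at the transition state the hydride lies nearer to carbon than to the metal but still bridges both, and the proton is on the move. At the outset Ir3-H3 is 1.60 Å, at the top 1.91 Å; on Ir3-H3 in the transition state the forecaster offered 1.72 Å, which is 0.19 Å too short. C4-H3 moves from 1.23 Å at the top to 1.10 Å at the finish; for C4-H3 at the saddle point the guess was 1.58 Å, 0.35 Å too long. N6-H6 is 1.02 Å at the outset and 1.20 Å at the top, and the angle N6-H6-O2 measures 167° at the top. The angle Ir3-H3-C4 measures 155° at the top. O2-H6 is 0.98 Å at the finish, and the saddle-point length of O2-H6 is left out, as the method fixes it less well. At the top O2-C4 measures 1.33 Å; it is 1.22 Å at the outset and 1.42 Å at the finish. Ir3-N6 is 2.08 Å at the top, against 2.15 Å at the outset and 1.98 Å at the finish, and at the outset Ir3-N7 is 2.09 Å, at the top 2.06 Å, at the finish 1.99 Å. OrbMol v2 aims to copy ωB97M-V/def2-TZVPD, and a small network taught at this level on similar steps corrected the electronic energies. Electronic energies hold no zero-point energy, while a hydrogen moves in this step. Barriers are counted from the starting minimum, as gas-phase electronic energy. The path passes through a saddle point 23.5 kcal/mol above the start. The barrier is counted from a single arrangement and conformer of the partners, and a lower one is not ruled out. For the barrier the forecast came to 10.0 kcal/mol, 13.5 kcal/mol too low. Counted from the start, the final form is 10.3 kcal/mol higher, and on the end minus the start the forecaster named 2.0 kcal/mol, which is 8.3 kcal/mol too low. That leaves 13.2 kcal/mol for the reverse step. The earlier and later steps of the cycle were not computed.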